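We put on the board what the forecaster saw, and we let its first thought come straight from the drawing: `[H]/N=c1\oc(-c2ccccc2)nc([S@:4]([CH2:7][CH:1]=[CH2:9])=[O:3])c1C(=O)OCC>>C(C)OC(c1/c(=N/[H])oc(nc1[S:4][O:3][CH2:9][CH:1]=[CH2:7])-c1ccccc1)=O`. This is a [2,3]-sigmatropic shift of an allyl sulfoxide. Let us read the structures slowly. S4 carries O3, the allyl chain through C7, and a ring carbon that stands beside a ring nitrogen. The next ring carbon bears the ester group. In the drawing, C9-O3 forms and C7-S4 breaks, and the product has O3 between S4 and C9.

The forecaster reasoned that the carbon-sulfur bond of the allyl group was weak. It thought that this bond and the polar sulfur-oxygen unit would make the shift easy. The forecaster judged the ring on sulfur to be strongly electron-poor. It reasoned that the ring would stabilise the sulfur of the product by taking up its lone pairs and what the forecaster mistook for a partial negative charge (that sulfur, bonded to oxygen, is in fact partially positive). It argued that this should lower the barrier slightly relative to simple aryl cases. The forecaster inferred one figure for the barrier from these points.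

What about the two distances at the transition state? The forecaster expected C7-S4 to be strongly stretched there, since sulfur bonds are long and the cleavage should be substantial. The forecaster reasoned that the ring's electron withdrawal would favour the loosening of C7-S4. It pictured C9-O3 as inside a van der Waals contact and distant from its final length.

Now we turn to the calculation. Behind both geometries and energies stands a neural network potential, OrbMol v2. Gas-phase electronic energy is meant, measured from the reactant-side minimum.

How high is the step, then? In the calculation we find a barrier of 22.1 kcal/mol, and the blind guess of 20.5 kcal/mol for the barrier was 1.6 kcal/mol too low. Next comes a -7.0 kcal/mol reaction energy between the two end minima. The path was followed from a single initial conformer.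

Let us look at the bonds in the saddle point. GFN2-xTB provided the Wiberg bond orders. For the two bonds that the drawing makes and breaks, the saddle point carries a bond order of 0.34 for C9-O3 at the transition state and a bond order of 0.36 for C7-S4. Beside them in the same structure stand a bond order of 1.62 for S4-O3, a bond order of 1.48 for C1-C7 and a bond order of 1.45 for C9-C1.

Now we go to the distances, and we take the breaking bond up on the board. The reactant has C7-S4 measuring 1.83 Å at the path's start. At the transition state the calculation finds C7-S4 at 2.36 Å at the saddle, and the forecast of 2.35 Å for C7-S4 ended up 0.01 Å too short.

We turn to the forming bond. The optimised product has C9-O3 at 1.44 Å at the path's end. The saddle point shows C9-O3 at 2.00 Å in the transition structure. The guess of 2.10 Å for C9-O3 came out 0.10 Å too long. The potential was trained to match ωB97M-V in def2-TZVPD. To agree with DFT on like steps, the energy of the saddle point was lowered by three tenths of a kcal/mol. The sign of the gas-phase reaction energy is no guide to solution, where an allylic sulfoxide is as a rule favoured over its sulfenate, though less so with an electron-poor ring on sulfur.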